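In `C/[N+:8]([CH2-:9])=[CH:2]/[C:1](C)=O.C[C:3]#[C:5]C(F)F>>C[N:8]1[CH2:9][C:3](C)=[C:5](C(F)F)[C@@H:2]1[C:1](C)=O` the bonds to be made are C2-C5 and C9-C3, and no bond is broken outright. The step drawn here, read from left to right, is a 1,3-dipolar cycloaddition of an azomethine ylide to an alkyne. The ylide is an open chain of three atoms: C9, N8 and C2. C9 is a methylene end that carries the formal negative charge. N8 carries the formal positive charge and a methyl group, and it is joined to C2 by a double bond. C2 bears one hydrogen and an acetyl group, whose carbonyl carbon is C1. In the alkyne, C3 bears a methyl group and C5 a difluoromethyl group. As drawn, the methylene end C9 bonds to the methyl-bearing C3, and C2 bonds to the difluoromethyl-bearing C5. New in the product is a five-membered ring of N8, C9, C3, C5 and C2 with neutral N8 as an amine nitrogen. C5-C3 is a triple bond in the alkyne and a double bond in this ring, N8-C2 goes from a double to a single bond, and C2 is now a stereocentre of the configuration drawn. Geometries from B3LYP-D3(BJ)/def2-SVP; on them electronic energies in the gas phase, barriers from the complex of the two partners. From B3LYP/def2-SVP to B3LYP-D3(BJ)/def2-SVP this step's barrier goes from 14.3 kcal/mol to 11.4 kcal/mol: by -2.9 kcal/mol. Computed alike, 37 steps of its class show a median move of -2.3 kcal/mol; between -3.1 kcal/mol and -1.0 kcal/mol fall eight of ten moves: this step lies inside that span. The class's median added to the barrier at B3LYP/def2-SVP estimates the barrier at B3LYP-D3(BJ)/def2-SVP for a next step computed alike, 1.3 kcal/mol being the allowance: eight of ten or more of the counted steps lay inside. This step's own barriers, 14.3 kcal/mol at B3LYP/def2-SVP and 11.4 kcal/mol at B3LYP-D3(BJ)/def2-SVP, differ by 2.9 kcal/mol; adding the median gives 12.0 kcal/mol and leaves 0.6 kcal/mol: within the allowance. The 37 steps counted include this step.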